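Which groups sit on the reacting atoms? Read them off the step as drawn, `COC(OC)[N+:6](=[CH2:5])[CH-:4]/[CH:7]=[CH:3]\[CH3:8]>>COC(OC)[N:6]([CH3:5])/[CH:4]=[CH:7]\[CH:3]=[CH2:8]`: C8 is a methyl group on C3, and C5 is a methylene end double-bonded to N6, which also bears C4 and a dimethoxymethyl group. The step drawn here, read from left to right, is a [1,6] shift of hydrogen from a methyl group, cis to the dipole on the far carbon of the vinyl group, to the methylene end of a vinyl azomethine ylide, giving an N-methyl-1-aminodiene. What is the molecule on the left? It is an ylide with a formal positive charge on N6 and a formal negative charge on C4; C4 is joined to C7, and C3-C7 is drawn as a double bond. The carbon of the dimethoxymethyl group holds two methoxy groups and one hydrogen. And the molecule on the right? It carries no formal charges: N6 bears C5, C4 and the dimethoxymethyl carbon, and C4, C7, C3 and C8 make up the diene chain, with C8 as its methylene end. Which bond is new? The new bond is C5-H8, and the bond that is gone is C8-H8: H8 passes from C8 to C5. C5 holds two hydrogens on the left and three on the right; C8 holds three on the left and two on the right. What of the bonds between the heavier atoms? C3-C8 rises to a double bond, C4-C7 rises to a double bond, C3-C7 drops to a single bond, and N6-C5 drops to a single bond. The comparison is of electronic energies in the gas phase; reaction energies are differences between the reactant and the product, each at its lowest located minimum; the geometries come from B3LYP-D3(BJ)/def2-SVP and stay the same at both levels. For this step the calculation gives a reaction energy of -29.7 kcal/mol at M06-2X/def2-TZVP and of -31.5 kcal/mol at ωB97M-V/def2-TZVP; the shift is -1.8 kcal/mol. Within the class, over 127 counted steps, the shift has its median at -1.7 kcal/mol; -2.6 kcal/mol to -1.0 kcal/mol holds eight of ten; this step, not one of those counted, lies inside that span. With a further step of this class in hand, its reaction energy at M06-2X/def2-TZVP less 1.7 kcal/mol stands for the one at ωB97M-V/def2-TZVP, with a margin of 0.9 kcal/mol, that span's farthest reach from its median; it is the shift's spread that the margin measures: how near either level comes to the true value is another matter; in this class the margin exceeds half of the median shift (0.9 kcal/mol against 1.7 kcal/mol): eight of ten counted steps shift the same way, by anything from -2.6 kcal/mol to -1.0 kcal/mol, so the rule gives the direction rather than the size. On this step: -29.7 kcal/mol less 1.7 kcal/mol gives -31.4 kcal/mol, where ωB97M-V/def2-TZVP gives -31.5 kcal/mol, 0.1 kcal/mol away, inside the margin; the rule aside, 1.8 kcal/mol separates the value at M06-2X/def2-TZVP from the value at ωB97M-V/def2-TZVP.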